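`C[C:6](=[O:4])[C:1](c1cccnc1)=[C:7]=[O:2].CO[C:5]#[CH:10]>>CO[c:5]1[c:7](=[O:2])[c:1](-c2cccnc2)[c:6](C)[o:4][cH:10]1`

`C[C:6](=[O:4])[C:1](c1cccnc1)=[C:7]=[O:2].C[C:5]#[CH:10]>>C[c:6]1[o:4][cH:10][c:5](C)[c:7](=[O:2])[c:1]1-c1cccnc1`

One class holds both reactions shown: taken from left to right as drawn, either one is a [4+2] cycloaddition of an alpha-oxoketene with an alkyne to a 4H-pyran-4-one.

The one change between the two structures is the group on C5: the methoxy member carries a methoxy group there, the methyl member a methyl group. On the left-hand side of each reaction stand two molecules. One is the alpha-oxoketene, the same in both members: C7 is the ketene carbon with its oxygen O2, C1 carries the pyridine ring, and C6 is the acetyl carbon with its oxygen O4. The other is a terminal alkyne, with C5 joined to C10 and a hydrogen on C10. On the right-hand side stands one molecule, a ring of six atoms: O4, C10, C5, C7, C1 and C6, in that order round the ring.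

For both members alike, the right-hand side has two bonds that the left-hand side lacks: O4-C10 and C7-C5. No link between two atoms is gone; the other changes are in the type of bond. O4-C6 drops to a single bond, C1-C7 drops to a single bond, and C6-C1 rises to a double bond. C10-C5 is drawn triple on the left and double on the right.

The varied group stands directly on C5, an atom whose bonds change, on both sides of each reaction. On the left, C5 is the alkyne carbon without the hydrogen. On the right, C5 is a ring carbon bonded to C7 and C10, with the group as its third neighbour.

Reactants and products keep the structures optimised at B3LYP-D3(BJ)/def2-SVP, at whichever level their energy is computed; neither the kind of energy nor the medium changes: each number is an electronic reaction energy in the gas phase; right-hand side less left-hand side, taken between the separate, relaxed molecules of the two sides: that is either member's reaction energy; lower means more negative or less positive, and a lower member is named only where the two differ by more than 1.0 kcal/mol.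

The reaction energies at M06-2X/def2-TZVP are -61.7 kcal/mol (the methoxy member) and -58.0 kcal/mol (the methyl member); the difference comes to 3.7 kcal/mol, and the lower value belongs to the methoxy member.

The methoxy member's reaction energy at ωB97M-V/def2-TZVP amounts to -62.6 kcal/mol, the methyl member's to -58.4 kcal/mol; the two differ by 4.2 kcal/mol, with the methoxy member the lower.

Subtracting the methoxy member's reaction energy from the methyl member's gives the energy of a formal exchange: the methyl member's reaction forwards, the methoxy member's backwards.

The shifts from M06-2X/def2-TZVP to ωB97M-V/def2-TZVP are -0.9 kcal/mol (the methoxy member) and -0.4 kcal/mol (the methyl member); the difference was +3.7 kcal/mol and becomes +4.2 kcal/mol: a change of 0.5 kcal/mol.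

From 229 reactions of this class 333 pairs were formed and counted: 0.3 kcal/mol is the median size of a difference's change, 0.5 kcal/mol that of a reaction energy's shift; in eight pairs out of ten the change is 0.6 kcal/mol or less; a lower member can be named at M06-2X/def2-TZVP in 214 pairs: at ωB97M-V/def2-TZVP the same member is lower in 202, the other in none, and the call is too close in 12; this pair is part of that count.

On a further pair from this class, take the difference at ωB97M-V/def2-TZVP to be its value at M06-2X/def2-TZVP: within 0.6 kcal/mol of that value eight times out of ten; in 202 of the 214 ranked pairs the lower member stays the same; for a single reaction energy the median shift is 0.5 kcal/mol, above the difference's 0.3 kcal/mol yet under two times that; the accuracy of either level is not what these counts test.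

This pair: a change of 0.5 kcal/mol in the difference, within the 0.6 kcal/mol that covers eight pairs in ten; the methoxy member stays the lower member, at M06-2X/def2-TZVP and at ωB97M-V/def2-TZVP.

How often such an estimate holds was counted on some computed cases of the class; for further cases it may hold less often.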